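Look at the reacting atoms in `N#CC[CH2:7][C:1](=O)[CH:4]=[N+:3]=[N-:5]>>N#CC[CH2:7][CH:4]=[C:1]=O.[N:3]#[N:5]`: C1 carries a carbonyl oxygen, C4 carries one hydrogen and the diazo unit of N3 and N5, and C7 is a methylene carbon whose chain runs through one further methylene to the cyano group. The step drawn here, read from left to right, is a Wolff rearrangement. What do you have on the left? One molecule, a diazo ketone, in which C1 stands between C7 and C4. And on the right? Two molecules: a ketene and dinitrogen, the latter made up of N3 and N5. Which bonds change? C7 passes from C1 to C4: C7-C4 forms and C7-C1 breaks. C4-N3 breaks as well. C1-C4 rises to a double bond. N3-N5 is drawn double on the left and triple on the right.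

Both levels are run on one set of geometries, from B3LYP-D3(BJ)/def2-SVP; electronic energies in the gas phase are used throughout; a reaction energy is the difference between the separate, relaxed molecules of the two sides. At B3LYP-D3(BJ)/def2-SVP this step's reaction energy is -21.4 kcal/mol; at ωB97M-V/def2-TZVP it is -32.3 kcal/mol; that is a shift of -10.9 kcal/mol. Within the class, over 110 counted steps, the median shift is -11.2 kcal/mol, with eight of ten between -12.1 kcal/mol and -10.9 kcal/mol; this step, one of those counted, lies at the upper end of that span. On a further step of the class, the class's rule gives its reaction energy at ωB97M-V/def2-TZVP as the one at B3LYP-D3(BJ)/def2-SVP less 11.2 kcal/mol; the margin is 0.9 kcal/mol (how far the span above reaches from its median); it is the shift's spread that the margin measures: how near either level comes to the true value is another matter. This step by the rule: -21.4 kcal/mol less 11.2 kcal/mol comes to -32.6 kcal/mol; at ωB97M-V/def2-TZVP the calculation gives -32.3 kcal/mol, a gap of 0.3 kcal/mol, inside the margin.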